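`CCC(=O)[C:10]1=[CH:1][CH2:9][S:3](=O)(=O)[CH2:5][CH:2]=[C:8]1C`

I read the ring as drawn. S3 carries two oxygens and is bonded to C9 and C5, both methylene carbons. Next to C9 stands C1, a ring carbon with one hydrogen, double-bonded to C10. C10 carries an ethyl ketone group. Next to C5 stands C2, double-bonded to C8. C8 carries a methyl group. C10 and C8 are joined to each other. That makes a ring of seven atoms.

The step as drawn is `CCC(=O)[C:10]1=[CH:1][CH2:9][S:3](=O)(=O)[CH2:5][CH:2]=[C:8]1C>>CCC(=O)/[C:10]([CH:1]=[CH2:9])=[C:8](\C)[CH:2]=[CH2:5].O=[S:3]=O`. Two bonds break: C9-S3 and C5-S3. C9-C1, C2-C5 and C10-C8 each rise to a double bond, and C1-C10 and C8-C2 each drop to a single bond.

The step drawn here, read from left to right, is a cheletropic loss of sulfur dioxide from a 2,7-dihydrothiepine 1,1-dioxide to a hexa-1,3,5-triene whose middle double bond is cis along the chain.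

In the triene that forms, the chain runs cis through the middle double bond, so the two other groups on that bond, one of them a methyl group, stand cis to each other; whether the bond is labelled E or Z depends only on the priority ranks of its groups.

Now for what one would expect from the structures. The forecaster expected one transition state and no intermediate. It argued that the ring should be flexible enough for a single continuous passage. The forecaster reasoned that sulfur dioxide should be a very good leaving fragment. It reasoned that the triene should gain conjugation, so the barrier should be a moderate one. The forecaster reasoned that the acyl group on C10 could accept electron density through C9, C1 and C10. It judged that the methyl group on C8 would offer less on the other side. So C9-S3 should lengthen first, with C5-S3 following in the same stage. The forecaster pictured the transition state as central.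

I commit to that and follow the path. Energies are given in electronic energy at B3LYP-D3(BJ)/def2-SVP in the gas phase, unless something else is named, and a barrier is counted from the minimum at the reactant end of the path. By bond order is meant the Wiberg bond order in the IAO basis, by charge the IAO charge.

I watch the two bonds at S3, C9-S3 and C5-S3. At 2% of the stretch of the path in which the bonds change the electronic energy at B3LYP-D3(BJ)/def2-SVP in the gas phase is 6.8 kcal/mol above the minimum at the reactant end of the path, with C9-S3 at 1.86 Å (bond order 0.70), C5-S3 at 1.94 Å (0.66).

Where does the transition state lie? The transition state lies at 50% of the stretch of the path in which the bonds change. The blind forecast that the transition state would be central does not hold: judged by how far the bond changes have come at the transition state, 67% on average (under 40% early, over 60% late), the transition state is late; the per cent of the stretch says where it lies on the way, which is another measure.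

Do C9-S3 and C5-S3 change together or one after the other? C9-S3 is half changed at 45% of the stretch of the path in which the bonds change, and C5-S3 is half changed at 32% of that stretch. At the transition state, C5-S3 is further along than C9-S3. Turning to the sequence, the blind forecast that C9-S3 would change before C5-S3 along the path has the numbers leaning against it: they put C5-S3 ahead, though not by enough on every measure for a firm call. The forecast that the path would run in one stage holds: along the path the bonds change in one stage.

How high is the barrier? Computed, it comes out as a 40.4 kcal/mol barrier in electronic energy above the minimum at the reactant end of the path at ωB97M-V/def2-TZVP//B3LYP-D3(BJ)/def2-SVP in the gas phase. Right beside it stands a 23.1 kcal/mol barrier in electronic energy above the minimum at the reactant end of the path at B3LYP-D3(BJ)/def2-SVP in the gas phase. The blind forecast of 23.0 kcal/mol for the barrier in electronic energy above the minimum at the reactant end of the path at B3LYP-D3(BJ)/def2-SVP in the gas phase lies 0.1 kcal/mol under the calculated value and counts as a hit.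

I check C9-S3 and C5-S3 once more. At 74% of the stretch of the path in which the bonds change the electronic energy at B3LYP-D3(BJ)/def2-SVP in the gas phase is 21.0 kcal/mol above the minimum at the reactant end of the path, with C9-S3 at 2.58 Å (bond order 0.13), C5-S3 at 2.80 Å (0.06).

At 74% of that stretch the path is not yet at its end: the energy there lies 4.7 kcal/mol above the minimum at the product end of the path.

The calculation gives a 16.3 kcal/mol reaction energy in electronic energy between the minima at the two ends of the path at B3LYP-D3(BJ)/def2-SVP in the gas phase. Oxidised sulfur needs a larger basis than def2-SVP. This step's reaction energy is better taken from ωB97M-V/def2-TZVP, which on the same geometries gives +25.4 kcal/mol.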